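I start with what is drawn. The whole step is `CC(=O)[N-:5][N+:7](C)=[CH2:2].O=C[CH:8]=[CH2:1]>>CC(=O)[N:5]1[N:7](C)[CH2:2][CH2:1][C@H:8]1C=O`. Partner A is `[CH2:2]=[N+:7](C)[N-:5]C(C)=O`, which bears C2, N5 and N7, and partner B is `[CH2:1]=[CH:8]C=O`, which bears C1 and C8. In partner A, the methylene carbon C2 is doubly bonded to the cationic nitrogen N7. N7 carries a methyl group and the anionic nitrogen N5. N5 in turn carries an acetyl group. In partner B, C1 is the terminal alkene carbon and C8 is the internal one, with the aldehyde group attached to it.

What has to happen? C2-C1 forms. N5-C8 forms. The atoms C2, N7, N5, C8 and C1 end up joined in a cycle, so the product `CC(=O)[N:5]1[C@H:8](C=O)[CH2:1][CH2:2][N:7]1C` holds a five-membered ring. As drawn, C2-N7 drops to a single bond. As drawn, C1-C8 drops to a single bond.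

Now a reading from the structures alone. The forecaster reasoned that the acetyl group pulls the negative charge of N5 into its carbonyl, so that N5 should be a weakened nucleophile. It reasoned that C2 would therefore carry much of the frontier density. The forecaster thought the aldehyde would make C1 the electrophilic end of the alkene, and C8 was thought to be the weaker acceptor. From this one would expect the carbon-carbon bond to be further along at the saddle point than the nitrogen-carbon bond, with the latter clearly longer. For the height of the climb, the forecaster judged both partners reactive, and it expected the exo, s-trans arrangement to cost something on top.

I go to the geometry. The optimised exo saddle point, with the aldehyde group s-trans to the reacting alkene, shows 2.15 Å for C2-C1 and 2.44 Å for N5-C8 at the transition state. On the carbon-carbon distance, the forecast of 2.15 Å for C2-C1 was exactly right, which counts as a hit. The forecast of 2.45 Å for N5-C8 was 0.01 Å too long, which counts as a hit.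

How far has each bond come? I fix my terms: by bond order is meant the Wiberg bond order in the IAO basis, by charge the IAO charge, at B3LYP-D3(BJ)/def2-SVP. Then C2-C1 stands at 37% of its change in bond order at the transition state, and N5-C8 stands at 19% of its change in bond order. As for which bond has the advantage, the blind forecast that C2-C1 would be further along than N5-C8 at the transition state holds: at the transition state, C2-C1 is further along than N5-C8. I follow the path on both sides of the saddle point, and along the path C2-C1 changes before N5-C8. There is nothing in between to stop at: the path has a single stage.

Where does the saddle point lie? The transition state is early.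

Only now the energies. A convention comes with them: what follows is electronic energy at ωB97M-V/def2-TZVP on geometries from B3LYP-D3(BJ)/def2-SVP in the gas phase wherever nothing else is named, with each barrier counted from the separated molecules. The calculation gives a barrier of 8.9 kcal/mol in electronic energy above the separated molecules at ωB97M-V/def2-TZVP//B3LYP-D3(BJ)/def2-SVP in the gas phase. Regarding that height, the blind forecast of 10.0 kcal/mol for the barrier in electronic energy above the separated molecules at ωB97M-V/def2-TZVP//B3LYP-D3(BJ)/def2-SVP in the gas phase was 1.1 kcal/mol too high, which counts as a hit. The step ends at the ring, with a reaction energy in electronic energy between the separate, relaxed molecules of the two sides at ωB97M-V/def2-TZVP//B3LYP-D3(BJ)/def2-SVP in the gas phase that comes to -48.7 kcal/mol.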